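Start with the frontier orbitals of the two molecules in front of you: partner A is `COC(=O)[CH:4]=[N+:9]=[N-:6]`, which bears C4, N6 and N9, and partner B is `C/[N:1]=[CH:7]/CCC#N`, which bears N1 and C7. For partner A the calculation places the HOMO of partner A at -6.8 eV at B3LYP-D3(BJ)/def2-SVP and the LUMO of partner A at -2.0 eV at B3LYP-D3(BJ)/def2-SVP. For partner B it has the HOMO of partner B at -7.2 eV at B3LYP-D3(BJ)/def2-SVP and the LUMO of partner B at -0.4 eV at B3LYP-D3(BJ)/def2-SVP. Which filled orbital meets which empty one across the closest gap? The gap from the HOMO of partner B to the LUMO of partner A at B3LYP-D3(BJ)/def2-SVP, 5.1 eV, is smaller than the gap from the HOMO of partner A to the LUMO of partner B at B3LYP-D3(BJ)/def2-SVP, 6.5 eV.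

Now put the whole step on the board: `COC(=O)[CH:4]=[N+:9]=[N-:6].C/[N:1]=[CH:7]/CCC#N>>COC(=O)[C@H:4]1[N:9]=[N:6][N:1](C)[C@H:7]1CCC#N`. The step drawn here, read from left to right, is a 1,3-dipolar cycloaddition of a diazo compound to an imine.

Read the drawing with me. C4 carries the ester group and a hydrogen, C7 carries a hydrogen and a chain of two methylene groups ending in the cyano group, and N1 carries a methyl group. Two bonds form, C4-C7 and N6-N1, so a ring of five atoms closes, with C4, N9, N6, N1 and C7 in it. C4-N9 drops to a single bond, and so does C7-N1. What do you need to ask? How long are the new bonds at the saddle point, how far has each come, and which partner has given charge to which?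

Take the lengths: the optimised structure has C4-C7 at 2.07 Å and N6-N1 at 2.10 Å at the transition state. For the progress, note that by bond order is meant the Wiberg bond order in the IAO basis, by charge the IAO charge, at B3LYP-D3(BJ)/def2-SVP. C4-C7 has made 47% of its change in bond order at the transition state, and N6-N1 has made 31% of its change in bond order. What of the two links that were drawn double? The saddle point has a C4-N9 bond order of 1.13 and a C7-N1 bond order of 1.47. So where does this structure lie between the two ends? On average the two forming bonds stand at 39% of their change in bond order, and the saddle point is early. Is there an intermediate on the way? The path has a single stage. And the charge? Partner A has given up 0.08 e of charge at the transition state, and partner B has taken up 0.08 e of charge at the transition state.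

Now the energy, and you need its convention: barriers are counted from the complex of the two partners; unless something else is named they are given in electronic energy, in the gas phase, at PBE0-D3(BJ)/def2-TZVP//B3LYP-D3(BJ)/def2-SVP. How high is the climb? This step costs a 27.4 kcal/mol barrier in electronic energy above the complex of the two partners at PBE0-D3(BJ)/def2-TZVP//B3LYP-D3(BJ)/def2-SVP in the gas phase. Where does it end? The calculation closes the path with a reaction energy of -12.9 kcal/mol in electronic energy between the minima at the two ends of the path at PBE0-D3(BJ)/def2-TZVP//B3LYP-D3(BJ)/def2-SVP in the gas phase.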